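`C[N+:7](C)([CH2:4][CH:3]=[CH2:6])[O-:9]`

A: Begin with the ring in which the bonds change. It has five atoms: O9, N7, C4, C3 and C6. In the reactant `C[N+:7](C)([CH2:4][CH:3]=[CH2:6])[O-:9]` the nitrogen N7 carries a formal positive charge, two methyl groups, the oxide oxygen O9 with its formal negative charge, and the allyl chain through C4.

B: And the product?

A: The product is `C[N:7](C)[O:9][CH2:6][CH:3]=[CH2:4]`. The allyl chain now hangs on oxygen, and it is attached through the other terminal carbon. N7 and O9 stay bonded throughout, and both formal charges are gone.

B: Then let us list the changes. C6-O9 forms. C4-N7 breaks. What about the carbon chain in between?

A: As drawn, the double bond moves across. C6-C3 drops to a single bond. C3-C4 rises to a double bond. That makes four changes around a five-membered ring.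

B: Here are my questions. Where on the path does the transition state lie? How high is it? And do the bond to oxygen and the bond to nitrogen change as a pair or one after the other?

A: Two conventions are needed to begin. On bonding, by bond order is meant the Wiberg bond order in the IAO basis. On energies, what follows is electronic energy at B3LYP-D3(BJ)/def2-SVP in the gas phase wherever nothing else is named, with each barrier counted from the minimum at the reactant end of the path.

B: Good. Take me to a point on the way up, and keep an eye on the distance from the oxide oxygen to the terminal carbon and on the link from nitrogen to the allyl chain.

A: The calculation gives that at 25% of the stretch of the path in which the bonds change the electronic energy at B3LYP-D3(BJ)/def2-SVP in the gas phase is 8.5 kcal/mol above the minimum at the reactant end of the path, with C6-O9 at 2.46 Å (bond order 0.14), C4-N7 at 1.88 Å (0.57).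

B: Both bonds have a value there, then. Where does the top of the path come?

A: According to the calculation, the transition state comes at 47% of the stretch of the path in which the bonds change.

B: And what does the height of that top come out as?

A: The path's own summit is a 10.5 kcal/mol barrier in electronic energy above the minimum at the reactant end of the path at B3LYP-D3(BJ)/def2-SVP in the gas phase. On the same geometries, the second method gives a 21.1 kcal/mol barrier in electronic energy above the minimum at the reactant end of the path at ωB97M-V/def2-TZVP//B3LYP-D3(BJ)/def2-SVP in the gas phase.

B: I note both numbers and leave them side by side. Now my question on sequence. Which of the two bonds to the heteroatoms runs in front?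

A: By the calculated bond orders, along the path C6-O9 lags behind C4-N7.

B: Is there any resting place on the way, an intermediate in which the allyl chain is held by neither atom?

A: The calculation finds that the path has a single stage.

B: Then finish at the product end. What remains to look at is the new link from oxygen to carbon, the gap between nitrogen and its former carbon, and the energy.

A: There the calculation gives that at 99% of the stretch of the path in which the bonds change the electronic energy at B3LYP-D3(BJ)/def2-SVP in the gas phase is -4.8 kcal/mol above the minimum at the reactant end of the path, with C6-O9 at 1.48 Å (bond order 0.89), C4-N7 at 2.60 Å (0.04).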